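`C/[N:3]=[N+:1](\C)[N-:8]c1cccc(F)c1.Br[C:7]#[CH:9]>>C[N:3]1[N:1](C)[N:8](c2cccc(F)c2)[CH:9]=[C:7]1Br`

`C/[N:3]=[N+:1](\C)[N-:8]C(=O)C(F)(F)F.Br[C:7]#[CH:9]>>C[N:3]1[N:1](C)[N:8](C(=O)C(F)(F)F)[CH:9]=[C:7]1Br`

The pair shown is made of two reactions of a single class: from left to right as drawn, a 1,3-dipolar cycloaddition of an azimine to an alkyne each time.

The one change between the two structures stands on N8: the 3-fluorophenyl member has a 3-fluorophenyl group there, the trifluoroacetyl member a trifluoroacetyl group. The 3-fluorophenyl group is bonded to N8 through a ring carbon, with its fluorine at the meta position; the trifluoroacetyl group is bonded through its carbonyl carbon, which also bears the trifluoromethyl group. On the left-hand side of each reaction stand two molecules. One is the azimine, a chain of three nitrogens, N3, N1 and N8, with a methyl group on N3 and one on N1, a double bond N3-N1, a positive formal charge on N1 and a negative one on N8. The other is the alkyne, with bromine on C7, hydrogen on C9 and a triple bond C7-C9. On the right-hand side of each stands one molecule, a ring of five atoms running N3, N1, N8, C9, C7, with no formal charges. Two bonds form, N3-C7 and N8-C9. N3-N1 drops to a single bond and C7-C9 drops to a double bond; no bond is gone outright. On the left-hand side the changed group sits directly on N8, the end of the chain and an atom that takes one of the new bonds. On the right-hand side it sits on that atom as a ring member, with N8-C9 as one of its ring bonds.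

Lower means more negative or less positive, and a lower member is named only where the two differ by more than 1.0 kcal/mol; reactants and products keep their gas-phase structures, and the solvent model is applied to these in a single-point calculation; the reaction energies compared are electronic ones, from the single level B3LYP-D3(BJ)/def2-SVP; either member's reaction energy is a difference between the separate, relaxed molecules of the two sides: right-hand side less left-hand side.

Taken in the gas phase, the reaction energy is -61.0 kcal/mol in the 3-fluorophenyl member's case and -69.0 kcal/mol in the trifluoroacetyl member's, so that the trifluoroacetyl member lies 8.0 kcal/mol lower.

The 3-fluorophenyl member has a reaction energy of -58.5 kcal/mol in a conductor-like polarizable continuum model of toluene, the trifluoroacetyl member one of -64.2 kcal/mol; the difference comes to 5.7 kcal/mol, and the lower value belongs to the trifluoroacetyl member.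

The trifluoroacetyl member's reaction energy less the 3-fluorophenyl member's equals the energy of an exchange on paper, in which the trifluoroacetyl member's reaction runs forwards and the 3-fluorophenyl member's backwards.

From the gas phase to the conductor-like model of toluene, +2.5 kcal/mol is the shift of the 3-fluorophenyl member's reaction energy and +4.8 kcal/mol that of the trifluoroacetyl member's; with its sign, the difference is -8.0 kcal/mol before and -5.7 kcal/mol after the change, 2.3 kcal/mol apart.

In this class, where 570 pairs of 377 reactions are counted, one reaction energy shifts by 3.7 kcal/mol and a pair's difference by 0.8 kcal/mol (median sizes); in eight pairs out of ten the difference changes by 1.7 kcal/mol at most; of 447 pairs with a lower member in the gas phase, that member is still the lower in the conductor-like model of toluene in 423, the other one in none, and the call is too close in 24; that count includes this pair.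

For one more pair from the class, carry the difference in the gas phase over unchanged; eight times out of ten the difference in the conductor-like model of toluene lies within 1.7 kcal/mol of that; the ranking is kept in 423 of 447 ranked pairs; for a single reaction energy the median shift is 3.7 kcal/mol, two times the difference's 0.8 kcal/mol or more; whether the continuum model is right in itself, these counts do not say.

This pair: a change of 2.3 kcal/mol in the difference, outside the 1.7 kcal/mol that covers eight pairs in ten; the ranking is the same both times: the trifluoroacetyl member lies lower in the gas phase and in the conductor-like model of toluene.

How often such an estimate holds was counted on some computed cases of the class; for further cases it may hold less often.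

With the geometries unchanged, a better level, ωB97M-V/def2-TZVP, gives gas-phase reaction energies of -62.3 kcal/mol for the 3-fluorophenyl member and -66.3 kcal/mol for the trifluoroacetyl member.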